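In `Clc1ccccc1[C:2](=[O:9])[SiH3:3]>>Clc1ccccc1[C:2][O:9][SiH3:3]`, Si3-O9 is the bond to be made and Si3-C2 the bond to be broken. The step drawn here, read from left to right, is a 1,2-shift of silicon from carbon to oxygen in an acylsilane.

What does the reactant hold at its reacting atoms? C2 is a carbonyl carbon with three neighbours: O9 by a double bond, Si3 by a single bond, and a carbon of a benzene ring by a single bond. O9 has C2 as its one neighbour. Si3 has four single bonds, one to C2 and three to hydrogen.

What else stands in the molecule? The ring has six carbons. The ring carbon next to the one that carries C2 bears a chlorine atom, so the chlorine stands ortho to the carbonyl group. The other four ring carbons each bear a hydrogen.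

Which bonds change between the labelled atoms? Si3-C2 breaks. Si3-O9 forms. C2-O9 drops to a single bond. The three hydrogens on Si3, the ring with its chlorine, and the link from C2 to the ring are drawn alike on both sides.

What is new in the product? O9 now bears two single bonds, one to C2 and one to Si3, and Si3 has O9 in the place of C2. C2 now bears two bonds alone, to O9 and to the ring: it is a carbene carbon. Reactant and product are isomers, and neither carries a formal charge.

Both barriers are electronic energies in the gas phase, counted from the reactant at its lowest located minimum, on geometries from B3LYP-D3(BJ)/def2-SVP. Between M06-2X/def2-TZVP and ωB97M-V/def2-TZVP this step's barrier moves by 0.0 kcal/mol: from 28.3 kcal/mol to 28.3 kcal/mol. In its class, 77 steps computed alike, the same change comes to -0.2 kcal/mol in the median and to between -0.4 kcal/mol and 0.0 kcal/mol in eight of ten: this step lies at the upper edge of that span. The class's median move, -0.2 kcal/mol, is small: what counts on a next step of this class computed alike is the allowance: the barrier at M06-2X/def2-TZVP with the median added came within 0.2 kcal/mol of the barrier at ωB97M-V/def2-TZVP in eight of ten or more of these steps. For this step the sum is 28.1 kcal/mol and the barrier at ωB97M-V/def2-TZVP 28.3 kcal/mol: 0.2 kcal/mol apart, within the allowance; with nothing added the two barriers lie 0.0 kcal/mol apart; this step is itself among the 77 steps counted.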